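The first thought on seeing the structures would be of one new carbon-carbon bond. The reaction as drawn is `c1cc(F)ccc1/[C:8](C)=[NH+:7]\c1n(nc(C)c1C(c1c(Cl)cccc1)=O)CCCC.c1[cH:5][c:1]([nH:3]c1)C.c1cc(OP([O-])(Oc2ccccc2)=O)ccc1>>c1([NH:7][C@@:8](C)(c2ccc(F)cc2)[C@@H:5]2[C:1](C)=[NH+:3]C=C2)c(c(nn1CCCC)C)C(=O)c1ccccc1Cl.c1cccc(OP(Oc2ccccc2)([O-])=O)c1`. The drawing shows an addition of an indole or pyrrole to an iminium ion, with a phosphate beside both.

In the substrate, C8 carries a methyl group and a fluorophenyl group, and N7 links it to the pyrazole ring. N7 bears the positive charge. In the pyrrole, the methyl group stands on C1, and C1 is bonded to N3 and to C5. In the product, C8-C5 is a new bond and C5 carries a hydrogen. N7-C8 turns into a single bond and C1-N3 turns into a double bond. The positive charge is drawn on N3, and the diphenyl phosphate is drawn the same on both sides.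

The forecaster pictured C5 attacking the iminium carbon C8. It reasoned that this attack would give a cation with its charge shared between N3 and C1. It expected the methyl group on C1 to steady that cation. The forecaster reasoned that the aryl group on C8 would feed the iminium and blunt its appetite for the pyrrole. It argued that the acylated pyrazole would pull electrons the opposite direction and sharpen it. The forecaster assumed that the phosphate would bind tightly to the hydrogen on N7 and quench much of the positive charge. It concluded that the reactants would lie strongly bound. Losing the stabilisation of the pyrrole ring should cost energy, and the charge would have to shift away from the anion. The forecaster guessed that the phosphate would also reach the hydrogen on N3. It expected a fairly late transition state, since the cation should lie above the bound reactants. It thought the groups on C8 would keep the forming bond from getting very short.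

OrbMol v2 (a neural network potential) yielded both geometries and energies. Barriers start from the minimum at the start of the path, in gas-phase electronic energy, unless noted; at the reactant end the molecules form one complex.

For this step the computation finds a barrier of 21.3 kcal/mol. The blind guess of 16.0 kcal/mol for the barrier lies 5.3 kcal/mol under the calculated value. Beside that stands a reaction energy of 17.1 kcal/mol, from start to end of the path, with the products together as an ion pair. The barrier belongs to a single initial conformer.

Now the bonds themselves. The Wiberg bond orders stem from GFN2-xTB. The transition state carries a bond order of 0.50 for C8-C5 at the transition state, alongside a bond order of 1.20 for N7-C8 and a bond order of 1.18 for C5-C1. In the pyrrole ring there is also a bond order of 1.46 for C1-N3.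

The new bond appears as C8-C5 at 1.61 Å in the path's last minimum, and the optimised saddle point shows C8-C5 measuring 1.94 Å in the transition structure. The guess of 2.05 Å for C8-C5 is 0.11 Å longer than the calculated value. The potential mimics ωB97M-V/def2-TZVPD. A fit to DFT on related steps raised the energy of the saddle point by four tenths of a kcal/mol.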